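Start with what sits next to the metal, in this pair of a ruthenium complex and a bromoisoflavanone: `Brc1ccc2c(c1)[C:2](=[O:3])[C@@H](c1ccccc1)CO2.[RuH:5]<-1<-2<-3<-4<-5<-6(<-[cH]7[cH]5[c]4([cH]3[cH]2[c]17C)C(C)C)[N](CC[NH2:6]6)S(=O)(c1ccc(C)cc1)=O>>Brc1ccc2c(c1)[C@@H:2]([OH:3])[C@@H](c1ccccc1)CO2.[Ru:5]<-1<-2<-3<-4<-56([N](S(=O)(c7ccc(cc7)C)=O)CC[NH:6]6)<-[cH]6[c]5([cH]4[cH]1[c]3(C)[cH]26)C(C)C`. The ligands on Ru5 at the start include cymene and a tosylated ethylenediamine. Ru5 also holds the hydride H5, and the amine nitrogen N6 carries H6 and a second hydrogen. The diamine forms a chelate ring on Ru5 through an ethylene bridge, with the tolylsulfonyl group on its other nitrogen. In the partner, C2 is the carbonyl carbon and O3 its oxygen; C2 is bonded to the bromine-bearing benzene ring and to the ring carbon that holds the phenyl group.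

As drawn, the step is a transfer of two hydrogens, one from ruthenium and one from nitrogen, to a carbonyl group. Now the atoms in play. By the drawing, C2-H5 and O3-H6 form, and Ru5-H5 and N6-H6 break. Behind the energies and structures stands OrbMol v2, a neural network potential.

Questions to carry along. Do the two molecules stay together as a pair? Which side of the ketone meets the metal? Does the hydride land alone first, or do both hydrogens travel under one saddle point? Do the hydrogens travel in line between their partners? How much carbonyl is left in C2-O3, and what happens to Ru5-N6 on the way? What does the step cost, and does it run uphill?

Before the step, the carbonyl is intact and Ru5 holds its hydride. At the start and at the end the two molecules lie together as one complex. No bond lengths are given for the start and the end, as too few were checked. The aromatic ring on C2 faces the ring ligand of Ru5, and the opposite arrangement was not computed.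

Next, the saddle point, taking each hydrogen in turn. Ru5-H5 comes to 1.91 Å in the transition state, and C2-H5 is 1.22 Å at the transition state. At the saddle point N6-H6 comes to 1.20 Å, and at the saddle point O3-H6 stands at 1.29 Å. At the saddle point the angle Ru5-H5-C2 comes to 149°, and at the transition state the angle N6-H6-O3 comes to 168°. O3-C2 is 1.33 Å at the transition state, and at the transition state Ru5-N6 comes to 2.08 Å. The hydride still bridges metal and carbon at the transition state, nearer to carbon, while the proton is on the move. A stop on the way, at an ion pair in which only the hydride has moved, is not ruled out by this method, and it would mean a second saddle point.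

After the step, the former H5 sits on C2 and the former H6 on O3, giving an alcohol, and N6 keeps its second hydrogen on Ru5.

OrbMol v2 approximates ωB97M-V/def2-TZVPD; a small network taught at this level on similar steps corrected the electronic energies. Now the energies along those three points. Barriers count from the starting minimum, in gas-phase electronic energy. The step costs a 17.7 kcal/mol barrier. The barrier is counted from a single conformer and arrangement of the partners, and a lower one may exist. The second minimum sits 5.4 kcal/mol above the first, and the alcohol complex has a return barrier of 12.3 kcal/mol. One last note for the margin: electronic energies include no zero-point energy, while a hydrogen moves in this step.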